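The ring in which the bonds change is the place to start, in the reaction `COC(=O)c1ccc(/[CH:9]=[S+:2]/[O-:4])cc1.CC(=O)[C:6]#[CH:8]>>COC(=O)c1ccc([C@H:9]2[S:2][O:4][C:6](C(C)=O)=[CH:8]2)cc1`: at the transition state the reacting atoms form a ring of five, C9, S2, O4, C6 and C8. Read the partners off the page. The sulfine `COC(=O)c1ccc(/[CH:9]=[S+:2]/[O-:4])cc1` brings three of those atoms. C9 carries one hydrogen and an aryl ring and is double-bonded to S2. S2 bears a formal plus charge and is joined to O4, which bears a formal minus charge. The aryl ring also holds a methyl ester group, para to C9. The terminal alkyne `[CH:8]#[C:6]C(C)=O` brings the other two atoms: C6 carries an acetyl group, and C8 is the end carbon with its hydrogen.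

The product `COC(=O)c1ccc([C@@H:9]2[CH:8]=[C:6](C(C)=O)[O:4][S:2]2)cc1` shows which end goes where. C9 is now bonded to C8, the carbon with the hydrogen, so C9-C8 is a new bond. O4 is now bonded to C6, the carbon with the acetyl group, so O4-C6 is a new bond as well. The drawn product holds a ring of five atoms: one sulfur, one oxygen and three carbons. Going round it from C9, the order is S2, O4, C6, C8 and back to C9. The formal charges on S2 and O4 are gone from the drawing, and every atom of the product is neutral. C9 now carries four different groups: its hydrogen, the aryl ring, S2 and C8. That makes it a stereocentre, drawn with one configuration.

How high is the pass that leads to this ring?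

Energies are electronic, at B3LYP-D3(BJ)/def2-SVP; the barrier is counted from the complex of the two partners; each number in a solvent rests on single points at the gas-phase geometries and is set against the gas phase; 0.5 kcal/mol or less counts as about the same. For this ring closure the calculation finds a barrier of 13.5 kcal/mol in the gas phase. The conductor-like model raises the barrier by 1.1 kcal/mol in acetonitrile and raises it by 0.6 kcal/mol in toluene. The acetyl group stays on C6 throughout the step. SMD raises the barrier by 0.6 kcal/mol in acetonitrile and raises it by 0.2 kcal/mol in toluene: the second counts as about the same as in the gas phase. The conductor-like model and SMD lie within 0.5 kcal/mol of each other in the barrier, for each solvent. The charges are IAO charges. The labelled atoms are C9, S2 and O4 of the sulfine and C6 and C8 of the alkyne; at them C9-C8 forms, O4-C6 forms, C9-S2 drops to a single bond, C8-C6 drops to a double bond, and S2-O4 is drawn single on both sides. The labelled atoms bear 0.38 e less charge, whatever its sign, at the transition state than at the reactant end of the path. In every 100 steps computed alike whose labelled atoms bear over 0.10 e less charge, signs aside, at the transition state, acetonitrile in the conductor-like model lowers the barrier in 31, raises it in 33 and leaves it about the same in 36: this step belongs to the 33 with the higher barrier; in SMD acetonitrile raises this step's barrier. B3LYP-D3(BJ)/def2-SVP puts this step's gas-phase barrier too low: on the same geometries ωB97M-V/def2-TZVP gives 20.5 kcal/mol.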